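The first thought on seeing `[BH3-:8][NH3+:9].C[C:7](C)=[N:6]c1ccccc1Cl>>[BH2:8][NH2:9].C[CH:7](C)[NH:6]c1ccccc1Cl` would be of a hydrogen on boron leaving as a hydride and a hydrogen on nitrogen leaving as a proton. As drawn, from left to right, this step is a transfer of two hydrogens from an amine borane to an imine. Partner A is `[BH3-:8][NH3+:9]`, which bears H9, H8, B8 and N9, and partner B is `C[C:7](C)=[N:6]c1ccccc1Cl`, which bears N6 and C7. As drawn, H9-N6 and H8-C7 form, H9-N9 and B8-H8 break, and C7-N6 drops to a single bond.

The forecaster reasoned that N9 would hold its hydrogens tightly as an ammonium-like nitrogen. It also reasoned that N6 would become strongly basic only once negative charge had built on it through hydride addition. H9 should therefore sit closer to N9 than to N6 at the saddle point, with H9-N9 moderately stretched and H9-N6 still long. The barrier was thought to depend on how well the two transfers could be synchronized and how much the partners would resist distortion. The forecaster argued that the two methyl groups on C7 would make that carbon less electrophilic than in a simple imine. It argued that the ortho-chloro aryl group on N6 would pull electron density from that nitrogen and weaken its acceptance of the proton. The forecaster concluded that these substituents would work against the step, and it judged the height of the barrier with that in mind. It reasoned that the strong release of energy on forming the amine would keep the saddle point from being late. The forecaster pictured an overall geometry that would be central.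

The calculation takes the bond from N9 to its hydrogen from H9-N9 measuring 1.04 Å at the reactant end of the path to H9-N9 measuring 1.22 Å at the transition state. The forecast of 1.15 Å for H9-N9 was 0.07 Å too short, which counts as a hit. On the receiving nitrogen, the computed path ends with H9-N6 measuring 1.02 Å at the product end of the path and passes through H9-N6 measuring 1.37 Å at the transition state. The forecast of 1.45 Å for H9-N6 was 0.08 Å too long, which counts as a hit. For the other travelling hydrogen, the optimised structure has B8-H8 measuring 1.37 Å and H8-C7 measuring 1.46 Å.

The energy of the step is the next question, and energies are given in electronic energy at ωB97M-V/def2-TZVP//B3LYP-D3(BJ)/def2-SVP in the gas phase, unless something else is named, and a barrier is counted from the complex of the two partners. Overall the step has a reaction energy in electronic energy between the minima at the two ends of the path at ωB97M-V/def2-TZVP//B3LYP-D3(BJ)/def2-SVP in the gas phase that comes to -17.9 kcal/mol. Among the frontier orbitals, the gap from the HOMO of partner B to the LUMO of partner A at B3LYP-D3(BJ)/def2-SVP, 6.2 eV, is smaller than the gap from the HOMO of partner A to the LUMO of partner B at B3LYP-D3(BJ)/def2-SVP, 6.7 eV. Bringing the two molecules into their shapes at the saddle point has its price: the electronic distortion energy of partner A at B3LYP-D3(BJ)/def2-SVP in the gas phase, 27.2 kcal/mol, is larger than that of partner B, 17.1 kcal/mol. Their mutual attraction enters the balance as well: the 27.2 kcal/mol of electronic energy to distort partner A, the 17.1 kcal/mol of electronic energy to distort partner B and the electronic interaction energy of -37.9 kcal/mol between them add up to the barrier of 6.4 kcal/mol in electronic energy above the separated molecules at B3LYP-D3(BJ)/def2-SVP in the gas phase. Counted from the complex, the calculation arrives at a barrier of 25.5 kcal/mol in electronic energy above the complex of the two partners at ωB97M-V/def2-TZVP//B3LYP-D3(BJ)/def2-SVP in the gas phase. The blind forecast of 26.0 kcal/mol for the barrier in electronic energy above the complex of the two partners at ωB97M-V/def2-TZVP//B3LYP-D3(BJ)/def2-SVP in the gas phase was 0.5 kcal/mol too high, which counts as a hit.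

What remains is how far the bonds have come, and bond orders are Wiberg bond orders in the IAO basis and charges are IAO charges, at B3LYP-D3(BJ)/def2-SVP. The two bonds between the heavier atoms stand at C7-N6 with a bond order of 1.33 at the transition state and B8-N9 with a bond order of 0.94. Boron carries a charge of -0.35 e on B8 at the reactant end of the path and then a charge of -0.19 e on B8 at the transition state. Around H9, H9-N6 has made 36% of its change in bond order, and H9-N9 has made 36% of its change in bond order. Around H8, H8-C7 has made 41% of its change in bond order, and B8-H8 has made 44% of its change in bond order. On average the four forming and breaking bonds stand at 39% of their change in bond order. The blind forecast that the transition state would be central does not hold: the saddle point is early.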